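Which bonds have to be made and broken in `C/[N+:8]([CH2-:7])=[CH:6]/C#N.C[Se][CH:3]=[CH2:9]>>C[Se][C@@H:3]1[C@@H:6](C#N)[N:8](C)[CH2:7][CH2:9]1`, and which atoms take part?

The step drawn here, read from left to right, is a 1,3-dipolar cycloaddition of an azomethine ylide to an alkene.

Let us take it from the labels. Two bonds form, C6-C3 and C7-C9, and each joins a carbon of one molecule to a carbon of the other. No bond breaks: every atom bonded to a neighbour in the reactants still has that neighbour in the product. The alkene bond C3-C9 drops to a single bond, and so does the ylide's C6-N8 double bond.

Now the two molecules. The ylide, `[CH2-:7]/[N+:8](C)=[CH:6]\C#N`, reacts through a chain of three atoms: C7, N8 and C6. C7 is a methylene end with a formal negative charge. N8, in the middle, carries the formal positive charge and a methyl group, and it is drawn with a double bond to C6. C6 bears one hydrogen and a cyano group. The alkene, `[CH2:9]=[CH:3][Se]C`, is methyl vinyl selenide: C3 bears one hydrogen and a methylselanyl group, attached through selenium, and C9 is a methylene end. The two ends of the ylide meet the two ends of the alkene: C6, with its cyano group, bonds to C3, the carbon with selenium, and C7 bonds to C9.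

The product, `C[Se][C@H:3]1[CH2:9][CH2:7][N:8](C)[C@@H:6]1C#N`, holds a new five-membered ring of N8, C7, C9, C3 and C6, a pyrrolidine with no formal charges. C6 and C3, neighbours in the ring, bear the cyano and methylselanyl groups, and the drawing fixes the configuration at both. The transition state of this step has the endo shape.

Both barriers are electronic energies in the gas phase, counted from the complex of the two partners, on geometries from B3LYP-D3(BJ)/def2-SVP. From the separated molecules this step's barrier at B3LYP/def2-SVP reads 7.6 kcal/mol; they first bind to a complex 0.8 kcal/mol below them, and from that complex the barriers here are counted. Keep basis-set superposition in mind: with a double-zeta basis, partners that sit close use each other's basis functions, so the complex and the saddle point both come out a few kcal/mol too low relative to the separated molecules.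

This step's barrier is 8.4 kcal/mol at B3LYP/def2-SVP and 6.5 kcal/mol at B3LYP-D3(BJ)/def2-SVP: it moves by -1.9 kcal/mol. Over 308 steps of the class, computed alike, that change has a median of -2.1 kcal/mol; its middle eight tenths run from -3.2 kcal/mol to -1.3 kcal/mol: this step lies inside that span. The barrier at B3LYP/def2-SVP with the class's median added came within 1.1 kcal/mol of the barrier at B3LYP-D3(BJ)/def2-SVP in eight of ten or more of these steps: allow for as much on a next step of the class. This step's own sum, 6.3 kcal/mol, misses its barrier at B3LYP-D3(BJ)/def2-SVP by 0.2 kcal/mol: within the allowance; with nothing added the two barriers lie 1.9 kcal/mol apart; this step is itself among the 308 steps counted.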